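What can be read off the drawn structures before any energy is asked for? The alcohol `C[CH2:8][CH2:6][OH:3]` carries its hydroxyl group on C6, and C6 is bonded to C8, the methylene group that bears the terminal methyl group. The partner `[NH2:2][C:9]#[N:4]` has an amino nitrogen N2 and a nitrile nitrogen N4, both attached to the one carbon C9. The whole change is `C[CH2:8][CH2:6][OH:3].[NH2:2][C:9]#[N:4]>>[O:3]=[CH2:6].C[CH3:8].[NH:4]=[C:9]=[NH:2]`.

Which bonds must change to get from one side to the other? H3 leaves the hydroxyl oxygen, so O3-H3 breaks and H3-N4 forms. H2 leaves the amino nitrogen, so N2-H2 breaks and C8-H2 forms, which turns the ethyl fragment into `C[CH3:8]`. C6-C8 breaks, and C6-O3 rises to a double bond in `C=O`. In the nitrogen partner N2-C9 rises to a double bond, while the triple bond C9-N4 becomes a double bond, giving `N=C=N`. At the saddle point the reacting atoms form a ring of eight atoms.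

A sceptic then wants to know what a barrier for such a step is worth as a number. Counted from where, in what kind of energy, and on whose structures? The convention comes before anything else: the level is B3LYP-D3(BJ)/def2-SVP in the gas phase and the energies are given in electronic energy, unless something else is named; a barrier is counted from the separated molecules. The saddle point and the minima on both sides were optimised there; every other level named below is a single point on those structures.

How does the barrier differ when this level is exchanged for another? Take the levels in the order of their names. With the same basis set, set against B3LYP-D3(BJ)/def2-SVP, B3LYP/def2-SVP//B3LYP-D3(BJ)/def2-SVP raises the barrier, counted from the separated molecules, by 5.6 kcal/mol, both in electronic energy in the gas phase. What does the next level do? Here, set against B3LYP-D3(BJ)/def2-SVP, M06-2X/def2-TZVP//B3LYP-D3(BJ)/def2-SVP raises the barrier, counted from the separated molecules, by 7.9 kcal/mol, both in electronic energy in the gas phase. And the remaining one? In that case, set against B3LYP-D3(BJ)/def2-SVP, ωB97M-V/def2-TZVP//B3LYP-D3(BJ)/def2-SVP raises the barrier, counted from the separated molecules, by 9.1 kcal/mol, both in electronic energy in the gas phase.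

Which barriers stand behind these shifts? Put side by side, keeping the structures of the saddle point and of the minima on both sides as B3LYP-D3(BJ)/def2-SVP gave them, the barrier in electronic energy above the separated molecules in the gas phase is 59.4 kcal/mol at B3LYP-D3(BJ)/def2-SVP, 64.9 kcal/mol at B3LYP/def2-SVP, 67.3 kcal/mol at M06-2X/def2-TZVP and 68.4 kcal/mol at ωB97M-V/def2-TZVP.

What of the two sides of the reaction themselves? The geometry's own level yields a 17.0 kcal/mol reaction energy in electronic energy between the separate, relaxed molecules of the two sides at B3LYP-D3(BJ)/def2-SVP in the gas phase. Next stands a 14.2 kcal/mol reaction energy in electronic energy between the separate, relaxed molecules of the two sides at B3LYP/def2-SVP//B3LYP-D3(BJ)/def2-SVP in the gas phase. The third entry is a 21.7 kcal/mol reaction energy in electronic energy between the separate, relaxed molecules of the two sides at M06-2X/def2-TZVP//B3LYP-D3(BJ)/def2-SVP in the gas phase. The list closes with a 19.9 kcal/mol reaction energy in electronic energy between the separate, relaxed molecules of the two sides at ωB97M-V/def2-TZVP//B3LYP-D3(BJ)/def2-SVP in the gas phase.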